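`C=C/[CH:4]=[N+:7](/C)[O-:6].COCC[C:1]#[CH:8]`

Let us begin with the ring: at the saddle point five atoms, C4, N7, O6, C8 and C1, form the ring in which the bonds change. The step they belong to is written on the board as `C=C/[CH:4]=[N+:7](/C)[O-:6].COCC[C:1]#[CH:8]>>C=C[C@@H:4]1[N:7](C)[O:6][CH:8]=[C:1]1CCOC`.

The step drawn here, read from left to right, is a 1,3-dipolar cycloaddition of a nitrone to an alkyne.

We read the left side slowly. C4 carries a hydrogen and the vinyl group, and a double bond ties it to N7. N7 carries the methyl group and O6, with a formal plus on N7 and a formal minus on O6. In the other molecule C8 is the terminal carbon with its hydrogen, while C1 carries the methoxyethyl chain. Now the right side. Two bonds form: C4-C1 closes at one end and O6-C8 closes at the other. C4-N7 drops to a single bond. C1-C8 is drawn triple on the left and double on the right, and the formal charges are gone.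

That much comes from the drawing alone. The saddle point and the minima on both sides come from an optimisation at B3LYP-D3(BJ)/def2-SVP, and each other level we use today is a single point on those structures. So we have two questions for the board. How high is this saddle point, and what does each of the other levels do to that number?

Here the level is B3LYP-D3(BJ)/def2-SVP in the gas phase, energies are told in electronic energy and a barrier is measured from the separated molecules, save where something else is named.

We take the shifts before the barriers, and we take the three other levels in turn. Going from B3LYP-D3(BJ)/def2-SVP to M06-2X/def2-TZVP//B3LYP-D3(BJ)/def2-SVP, in electronic energy in the gas phase, raises the barrier, counted from the separated molecules, by 6.0 kcal/mol. Now the second entry in the column: going from B3LYP-D3(BJ)/def2-SVP to PBE0-D3(BJ)/def2-TZVP//B3LYP-D3(BJ)/def2-SVP, in electronic energy in the gas phase, raises the barrier, counted from the separated molecules, by 3.2 kcal/mol. For the third entry, going from B3LYP-D3(BJ)/def2-SVP to ωB97X-D/def2-SVP//B3LYP-D3(BJ)/def2-SVP, in electronic energy in the gas phase, raises the barrier, counted from the separated molecules, by 2.1 kcal/mol.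

With the shifts written down, we turn to the barriers themselves, in the same order, and put the level of the geometry at the head. The calculation places the saddle point at a barrier of 13.0 kcal/mol above the separated molecules, in electronic energy at B3LYP-D3(BJ)/def2-SVP in the gas phase. Beside it we write a barrier of 19.0 kcal/mol above the separated molecules, in electronic energy at M06-2X/def2-TZVP//B3LYP-D3(BJ)/def2-SVP in the gas phase. The next line carries a barrier of 16.2 kcal/mol above the separated molecules, in electronic energy at PBE0-D3(BJ)/def2-TZVP//B3LYP-D3(BJ)/def2-SVP in the gas phase. The column closes with a barrier of 15.1 kcal/mol above the separated molecules, in electronic energy at ωB97X-D/def2-SVP//B3LYP-D3(BJ)/def2-SVP in the gas phase.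

That leaves the two ends of the step. The left side is two separate molecules, and the right side is one molecule with C4-C1 and O6-C8 in place. What lies between those ends at each level? We start again from the level of the geometry, with a reaction energy that comes to -43.2 kcal/mol between the separate, relaxed molecules of the two sides, in electronic energy at B3LYP-D3(BJ)/def2-SVP in the gas phase. The second line holds a reaction energy that comes to -40.5 kcal/mol between the separate, relaxed molecules of the two sides, in electronic energy at M06-2X/def2-TZVP//B3LYP-D3(BJ)/def2-SVP in the gas phase. Under it we put a reaction energy that comes to -43.2 kcal/mol between the separate, relaxed molecules of the two sides, in electronic energy at PBE0-D3(BJ)/def2-TZVP//B3LYP-D3(BJ)/def2-SVP in the gas phase. The board ends with a reaction energy that comes to -49.3 kcal/mol between the separate, relaxed molecules of the two sides, in electronic energy at ωB97X-D/def2-SVP//B3LYP-D3(BJ)/def2-SVP in the gas phase.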